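Notes to self on the amino shift in `C/[C:8](N)=[N:9]\[CH:2](N)[NH:5]C>>C[C:8](N)(/[N:9]=[CH:2]/N)[NH:5]C`. The forecaster's first thought on seeing the structures was that the methylamino nitrogen would hop from one carbon to the other across the bridging nitrogen.

What the drawings say, so I can find it again. In the reactant `C[NH:5][CH:2](N)/[N:9]=[C:8](\C)N`, N5 carries a methyl group and one hydrogen, and it is attached to C2. C2 also bears an amino group, a hydrogen and N9. N9 is doubly bonded to C8, and C8 holds a methyl group and an amino group. In the product `C[NH:5][C:8](C)(N)/[N:9]=[CH:2]/N`, N5 is attached to C8 and the double bond lies on the other side of N9. In bond terms: C2-N5 breaks and N5-C8 forms. C8-N9 drops to a single bond. C2-N9 rises to a double bond. The reacting atoms C2, N9, C8 and N5 close a ring of four atoms at the transition state.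

Now the reasoning of the forecast, kept short. The forecaster reasoned that a shift through a four-centre arrangement should be costly, because the migrating nitrogen would have to keep partial bonds to both carbons at angles away from ideal. It reasoned that the lone pair on N9 could not stabilise both developing charges at once. The forecaster thought the amino group on C2 would help by pushing electron density toward the departing bond. The forecaster argued that the amino group on C8 would make that carbon a poorer target for N5. The methyl group on C8 was expected to add to the cost of turning C8 into a carbon with four substituents. From the cost of the ring, with the help of the amino groups set against it, the forecaster arrived at an expected barrier.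

On the look of the saddle point, the forecaster judged that the reaction should be close to thermoneutral, since it would trade one orthoamide carbon and one amidine carbon for their counterparts. For a migration of that kind it expected a central transition state. Both partial bonds were expected to be stretched to similar lengths. The forecaster thought the breaking bond would be a little shorter than the forming one, because it expected the product to lie marginally uphill, but that reasoning runs Hammond's postulate backwards: an uphill step points to a later transition state, with a longer breaking bond and a shorter forming one.

Then the calculation, geometry before energy. For the new bond, the optimised saddle point has N5-C8 measuring 1.73 Å at the transition state, against N5-C8 measuring 1.48 Å at the product end of the path. The blind forecast of 2.05 Å for N5-C8 at the transition state was 0.32 Å too long. The bond that is given up starts with C2-N5 measuring 1.46 Å at the reactant end of the path, and the saddle point shows C2-N5 measuring 1.74 Å at the transition state. For this second distance, the forecast of 1.95 Å for C2-N5 was 0.21 Å too long.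

Next question: how far has each bond come in terms of bond order? A note on definitions: the bond orders are of Wiberg's kind, in the IAO basis and the charges are IAO charges, at B3LYP-D3(BJ)/def2-SVP. In the four-atom ring I find an N5-C8 bond order of 0.64 at the transition state and a C2-N5 bond order of 0.63. The two bonds to N9 come with a C8-N9 bond order of 1.12 and a C2-N9 bond order of 1.21. Expressed as progress, N5-C8 has covered 65% of the way to its product bond order, while C2-N5 has covered 37% of the way to its product bond order. Averaged, the two forming and breaking bonds have made 51% of their change in bond order on average. As to where the saddle point lies, the blind forecast that the transition state would be central holds: this is a central transition state.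

Charges, each beside its reactant value. N5 goes from -0.41 e on N5 at the reactant end of the path to -0.30 e on N5 at the transition state. C8 carries 0.28 e on C8 at the reactant end of the path and then 0.36 e on C8 at the transition state. For C2 the pair is 0.20 e on C2 at the reactant end of the path and 0.23 e on C2 at the transition state.

Energies come at the end. Convention for these notes: what follows is electronic energy at ωB97M-V/def2-TZVP on geometries from B3LYP-D3(BJ)/def2-SVP in the gas phase wherever nothing else is named, with each barrier counted from the minimum at the reactant end of the path. Between the two minima the calculation finds a reaction energy of 1.5 kcal/mol in electronic energy between the minima at the two ends of the path at ωB97M-V/def2-TZVP//B3LYP-D3(BJ)/def2-SVP in the gas phase. How high is the climb to the four-atom ring? Across the three methods, on the geometries optimised at B3LYP-D3(BJ)/def2-SVP, the saddle point's and those of the minima on both sides, the barrier in electronic energy above the minimum at the reactant end of the path in the gas phase comes to 48.6 kcal/mol at B3LYP-D3(BJ)/def2-SVP, 48.6 kcal/mol at M06-2X/def2-TZVP and 47.6 kcal/mol at ωB97M-V/def2-TZVP. Set against that number, the blind forecast of 34.0 kcal/mol for the barrier in electronic energy above the minimum at the reactant end of the path at ωB97M-V/def2-TZVP//B3LYP-D3(BJ)/def2-SVP in the gas phase was 13.6 kcal/mol too low.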